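Student: What happens when `CNC(=O)CC(N)C=O` falls apart into `NC1CC1=O` and `CNC=O`, and how high is the climb?

Tutor: Let me start where a forecaster started who saw only the drawn structures. The forecaster pictured a swap of two sigma bonds around a small cycle of reacting atoms. Here is the labelled reaction, so that you can follow the atoms: `C[NH:5][C:2](=O)C[CH:8](N)[CH:7]=O>>N[CH:8]1C[C:2]1=O.C[NH:5][CH:7]=O`. The amide nitrogen N5 is bonded to the carbonyl carbon C2 in the reactant, and C8, the carbon that bears the amino group, carries the aldehyde carbon C7. N5-C2 breaks and N5-C7 forms. C8-C7 breaks and C8-C2 forms. The second pair of changes closes a three-membered ring that contains a ketone carbon, and the formyl group leaves with the methylamino group as a small amide.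

The forecaster reasoned that nothing in these groups would make the exchange easy. It reasoned that the amide linkage between C2 and N5 would have to be disturbed before C8 could bond to C2. It thought that C7 would have to accept the nitrogen while giving up its carbon partner. The forecaster judged the new ring to be costly to build, and it thought that a carbonyl carbon inside it would add to the cost. To the forecaster, a cyclic shift over so few atoms would pass through a badly distorted geometry. From all this the forecaster concluded that the barrier should lie beyond what a thermal process would tolerate. The forecaster argued that the reaction would cost energy overall, so the transition state should look like the products. It expected C8-C7 to be stretched a long way, and it expected N5-C7 to be partly made by then.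

Now to the calculation, geometry first. At the saddle point the reacting atoms form a ring of four atoms. The optimised structure starts with C8-C7 measuring 1.53 Å at the reactant end of the path and arrives at C8-C7 measuring 2.53 Å at the transition state. The forecast of 2.10 Å for C8-C7 was 0.43 Å too short. For the new bond to nitrogen, the saddle point has N5-C7 measuring 1.52 Å, on the way to N5-C7 measuring 1.35 Å at the product end of the path. On this distance, the blind forecast of 1.75 Å for N5-C7 at the transition state was 0.23 Å too long. The other two bonds of the ring appear with C8-C2 measuring 1.81 Å and N5-C2 measuring 1.59 Å.

You asked about the height. A word on conventions: unless something else is named, an energy here is an electronic energy at ωB97M-V/def2-TZVP on geometries from B3LYP-D3(BJ)/def2-SVP in the gas phase, and a barrier is counted from the minimum at the reactant end of the path. Computed in this way, the step has a reaction energy in electronic energy between the minima at the two ends of the path at ωB97M-V/def2-TZVP//B3LYP-D3(BJ)/def2-SVP in the gas phase that comes to 38.0 kcal/mol. Two other functionals on the same geometries supply a 74.7 kcal/mol barrier in electronic energy above the minimum at the reactant end of the path at B3LYP-D3(BJ)/def2-SVP in the gas phase and a 72.7 kcal/mol barrier in electronic energy above the minimum at the reactant end of the path at M06-2X/def2-TZVP//B3LYP-D3(BJ)/def2-SVP in the gas phase. The reference calculation yields a 75.3 kcal/mol barrier in electronic energy above the minimum at the reactant end of the path at ωB97M-V/def2-TZVP//B3LYP-D3(BJ)/def2-SVP in the gas phase. As to that height, the blind forecast of 72.0 kcal/mol for the barrier in electronic energy above the minimum at the reactant end of the path at ωB97M-V/def2-TZVP//B3LYP-D3(BJ)/def2-SVP in the gas phase was 3.3 kcal/mol too low.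

What remains is how far each bond has come at the top. For this part, the bond orders are of Wiberg's kind, in the IAO basis and the charges are IAO charges, at B3LYP-D3(BJ)/def2-SVP. Among the breaking bonds, C8-C7 has made 83% of its change in bond order at the transition state, whereas N5-C2 has made 42% of its change in bond order. Among the forming bonds, N5-C7 has made 65% of its change in bond order, and C8-C2 has made 55% of its change in bond order. Over the whole set, the four forming and breaking bonds have made 61% of their change in bond order on average. Regarding the place of the saddle point on the path, the blind forecast that the transition state would be late holds: this is a late transition state.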